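`C[N+:6](C)([O-:8])[CH2:1][CH2:2]C(F)(F)C(F)(F)F`

Two methyl groups, the oxygen O8 and the methylene carbon C1 are the four substituents on nitrogen N6 of the amine oxide `C[N+:6](C)([O-:8])[CH2:1][CH2:2]C(F)(F)C(F)(F)F`, in which N6 bears a formal positive charge and O8 a formal negative one. Next to C1 stands the methylene carbon C2, which bears the pentafluoroethyl group and the hydrogen H2. The right side of the drawing holds two molecules without formal charges, the hydroxylamine `C[N:6](C)[OH:8]` and the fluorinated alkene `FC(F)(F)C(F)(F)[CH:2]=[CH2:1]`. As drawn, from left to right, this step is a Cope elimination. The chain O8, N6, C1, C2 links the oxygen to the carbon that carries H2. One bond is new on the product side, O8-H2, and it makes O8 the hydroxyl oxygen of the hydroxylamine, where N6 now has three substituents. Two bonds are gone, H2-C2 and C1-N6: H2 passes from C2 to O8, and C1 parts from N6. C2-C1 rises to a double bond. In the alkene, C1 is a terminal methylene end, and C2 bears one hydrogen and the pentafluoroethyl group, whose carbon attached to C2 carries two fluorines and whose terminal carbon carries three. One set of geometries, optimised at B3LYP-D3(BJ)/def2-SVP, serves both levels; the comparison is of electronic energies in the gas phase; by reaction energy is meant the difference between the separate, relaxed molecules of the two sides. This step's reaction energy reads 4.0 kcal/mol at B3LYP/def2-SVP and 10.1 kcal/mol at B3LYP-D3(BJ)/def2-SVP, a shift of +6.1 kcal/mol. For this class (61 counted steps), the median shift is +8.2 kcal/mol, with eight of ten between +6.5 kcal/mol and +10.3 kcal/mol; this step, one of those counted, lies under that span. For a further step of this class, the reaction energy at B3LYP-D3(BJ)/def2-SVP is estimated as the one at B3LYP/def2-SVP plus 8.2 kcal/mol, usually to within 2.1 kcal/mol, as far as that span reaches from the median; what the margin covers is the shift's spread among the counted steps, not the error of either level. Applied to this step, the rule turns 4.0 kcal/mol into 12.2 kcal/mol (plus 8.2 kcal/mol); at B3LYP-D3(BJ)/def2-SVP the calculation gives 10.1 kcal/mol; the difference, 2.1 kcal/mol, is inside the margin; a step beyond the span's end nearer the median can still lie inside the margin, which is the span's longer side.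

How often such an estimate holds was counted on some computed cases of the class; for further cases it may hold less often.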